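Start with what you can read off the drawing, the groups on and next to the reacting atoms of `O=[C:3](O)[NH2:5].C=[CH:8]C>>C=[C:8](C)[C:3](=O)O.[NH3:5]`. In this step, as in every member of its class, a carbon-carbon bond forms, a hydrogen-nitrogen bond forms, a carbon-hydrogen bond breaks and a carbon-nitrogen bond breaks; the members are steps that start from two molecules, all from a public data set and recomputed here. Of a structure only the changing bonds, and which of them have an atom in common, decide on membership; 10 non-hydrogen atoms is the largest member's size.

What are the two molecules? One is carbamic acid, `[NH2:5][C:3](=O)O`. Its carbon C3 carries a carbonyl oxygen, a hydroxyl group and the amino group with N5, and it bears no hydrogen. N5 bears two hydrogens and has C3 as its one carbon neighbour. The other molecule is propene, `C=[CH:8]C`. The atom to watch there is its middle carbon, C8, which carries a methylene end through the double bond, a methyl group and the hydrogen H8.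

Which bonds change, and between which atoms? On the carbamic acid side, C3-N5 breaks. On the propene side, C8-H8 breaks. Which atom takes H8? N5 does: H8-N5 forms. And what does C3 join? C8: C8-C3 forms. At the saddle point, C3, N5, H8 and C8 form a ring of four atoms.

What is new on the right of the arrow? C8 now bears the carboxylic acid group where H8 stood, in methacrylic acid, `C=C(C)C(=O)O`, and N5 now bears three hydrogens, in ammonia, `N`.

B3LYP-D3(BJ)/def2-SVP, gas phase, for energies, geometries and harmonic frequencies alike; in this class two molecules meet at the saddle point, and both barriers count from the separated molecules. The energy that vibrations keep at absolute zero, the zero-point energy, differs between starting point and saddle point: that difference is added to the electronic barrier. This step's barrier: 73.5 kcal/mol in electronic energy, 71.3 kcal/mol with zero-point energy; the correction is -2.2 kcal/mol. Four in five of 130 counted steps of the class show a correction from -2.6 kcal/mol to -0.4 kcal/mol, median -1.6 kcal/mol; this step's correction lies inside that range. With 1.6 kcal/mol taken off, the electronic barrier met the barrier with zero-point energy within 1.2 kcal/mol in at least four of five counted steps; the same serves for a further step of the class. On this step the rule predicts 71.9 kcal/mol, the calculation finds 71.3 kcal/mol, 0.6 kcal/mol away, inside the margin.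

How often such an estimate holds was counted on some computed cases of the class; for further cases it may hold less often.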